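`CC(C)(C)[CH:9]=[N+:3]=[N-:1].FC(F)[C:4]#[CH:6]>>CC(C)(C)[C@H:9]1[N:3]=[N:1][C:4](C(F)F)=[CH:6]1`

`CC(C)(C)[CH:9]=[N+:3]=[N-:1].N#CC[C:4]#[CH:6]>>CC(C)(C)[C@@H:9]1[N:3]=[N:1][C:4](CC#N)=[CH:6]1`

The two reactions drawn here belong to one class: read from left to right, each is a 1,3-dipolar cycloaddition of a diazo compound to an alkyne.

One group is all that separates the two drawings: the difluoromethyl member has a difluoromethyl group on C4 of the alkyne, and the cyanomethyl member has a cyanomethyl group on that same atom. Everything else is shared, so I take both reactions at once. The diazo compound is identical in each: a carbon, C9, carrying a tert-butyl group and one hydrogen, is joined to N3, which bears the formal positive charge, and through it to the terminal N1, which bears the formal negative charge. The alkyne is terminal: C6 carries a hydrogen and is triply bonded to C4. Two new bonds form, C9-C6 and N1-C4. No bond breaks. C9-N3 drops to a single bond, and C6-C4 drops to a double bond. The changed group sits directly on a reacting atom, the alkyne carbon that takes the new bond to N1. Each product is a ring of five atoms, C9, N3, N1, C4 and C6, with a nitrogen-nitrogen double bond between N1 and N3, a carbon-carbon double bond between C4 and C6, and C9 as its one saturated ring atom, still holding the tert-butyl group and a hydrogen.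

One set of geometries, from the gas phase, serves both media; the kind of energy and the level stay the same throughout: electronic energy, at B3LYP-D3(BJ)/def2-SVP; both members' barriers are counted from the separated molecules; gaps of 1.0 kcal/mol or less are left uncalled.

The difluoromethyl member's barrier stands at 6.3 kcal/mol and the cyanomethyl member's at 7.7 kcal/mol in the gas phase; the gap is 1.4 kcal/mol, and the lower barrier is the difluoromethyl member's.

In a conductor-like polarizable continuum model of acetonitrile one finds a barrier of 6.7 kcal/mol for the difluoromethyl member and of 9.3 kcal/mol for the cyanomethyl member: the two lie 2.6 kcal/mol apart, and the difluoromethyl member has the lower barrier.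

From the gas phase to the conductor-like model of acetonitrile the difluoromethyl member's barrier moves by +0.4 kcal/mol and the cyanomethyl member's by +1.6 kcal/mol; with its sign, as the cyanomethyl member's barrier less the difluoromethyl member's, the gap reads +1.4 kcal/mol and then +2.6 kcal/mol: a move of 1.2 kcal/mol.

Taking the counted pairs of the class together, 326 pairs of 312 reactions, the sizes of the moves have these medians: 1.5 kcal/mol for a barrier, 0.6 kcal/mol for a gap; for eight of ten gaps the move is 1.4 kcal/mol or less; counted over the 225 pairs whose gap is called in the gas phase: the same order in the conductor-like model of acetonitrile in 203, the other order in 1, too close to call in 21; the count takes in this pair too.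

When a further pair of the class is taken up, take the gap in the gas phase as the estimate of the gap in the conductor-like model of acetonitrile, usually to within 1.4 kcal/mol; a barrier by itself moves by 1.5 kcal/mol in the median, at least twice as far as a gap (0.6 kcal/mol); these numbers leave aside how near the continuum model comes to the truth.

With 1.2 kcal/mol, the move of this pair's gap lies within the allowance of 1.4 kcal/mol; the difluoromethyl member has the lower barrier in the gas phase and in the conductor-like model of acetonitrile alike: the order holds.

How often such an estimate holds was counted on some computed cases of the class; for further cases it may hold less often.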